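`COC(=O)Oc1ccc(-[c:7]2[n:9][n:3][n:2](C)[n:4]2)cc1`

The ring in this case is a tetrazole of five atoms: C7, N9, N3, N2 and N4. Around the ring, C7 is bonded to N9 and N4, N9 to N3, and N3 to N2, which also closes on N4. C7 carries the aryl ring, whose para position holds the methyl carbonate group, and N2 carries the methyl group. N9, N3 and N4 bear no substituent. The reaction as drawn is `COC(=O)Oc1ccc(-[c:7]2[n:9][n:3][n:2](C)[n:4]2)cc1>>COC(=O)Oc1ccc([C:7]#[N+:4][N-:2]C)cc1.[N:9]#[N:3]`. As drawn, from left to right, this step is a loss of dinitrogen from a 2,5-disubstituted tetrazole to a nitrile imine. C7-N9 and N2-N3 break, so N9 and N3 leave as dinitrogen, while C7, N4 and N2 stay joined in the nitrile imine, with the aryl ring on C7 and the methyl group on N2.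

From these structures one would expect a costly step, since the ring would have to give up its stabilisation and two bonds would have to stretch before dinitrogen could pay anything back. The forecaster reasoned that the para carbonate oxygen and the methyl group on N2 would shave a little off that cost. The forecaster mistook C7-N9 for the weaker ring bond, though the nitrogen-nitrogen bond N2-N3 is the weaker of the two, and on that premise it expected C7-N9 to change before N2-N3. The forecaster assumed an overall energy change that would be neither strongly downhill nor uphill, and it concluded that the transition state would be central. The forecaster expected a single transition state with no intermediate, and it reasoned that the path would run in one stage.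

Two conventions apply to the calculation from here on. Unless something else is named, an energy here is an electronic energy at B3LYP-D3(BJ)/def2-SVP in the gas phase, and a barrier is counted from the minimum at the reactant end of the path. By bond order is meant the Wiberg bond order in the IAO basis.

C7-N9 and N2-N3 are the bonds to watch along the path: at 23% of the stretch of the path in which the bonds change the electronic energy at B3LYP-D3(BJ)/def2-SVP in the gas phase is 28.6 kcal/mol above the minimum at the reactant end of the path, with C7-N9 at 1.41 Å (bond order 1.12), N2-N3 at 1.79 Å (0.78). Where does the transition state lie? The transition state comes at 55% of the stretch of the path in which the bonds change. For C7-N9 and N2-N3 at the saddle point, at 55% of the stretch of the path in which the bonds change the electronic energy at B3LYP-D3(BJ)/def2-SVP in the gas phase is 44.2 kcal/mol above the minimum at the reactant end of the path, with C7-N9 at 1.83 Å (bond order 0.50), N2-N3 at 2.14 Å (0.34). On the placing of the saddle point, the blind forecast that the transition state would be central does not hold: the two breaking bonds have made 69% of their change in bond order at the transition state, on average: by that measure (under 40% early, over 60% late) it is late; where it lies on the way, in per cent of the stretch, is another measure.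

Do C7-N9 and N2-N3 change together or one after the other? The blind forecast that C7-N9 would change before N2-N3 along the path has the numbers leaning against it: they put N2-N3 ahead, though not by enough on every measure for a firm call. As for the shape of the path, the forecast that the path would run in one stage holds: along the path the bonds change in one stage.

For the height of the saddle point, the calculation returns a 51.9 kcal/mol barrier in electronic energy above the minimum at the reactant end of the path at ωB97M-V/def2-TZVP//B3LYP-D3(BJ)/def2-SVP in the gas phase. The path's own profile carries a 44.2 kcal/mol barrier in electronic energy above the minimum at the reactant end of the path at B3LYP-D3(BJ)/def2-SVP in the gas phase. The blind forecast of 38.0 kcal/mol for the barrier in electronic energy above the minimum at the reactant end of the path at B3LYP-D3(BJ)/def2-SVP in the gas phase lies 6.2 kcal/mol under the calculated value.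

At 55% of the stretch of the path in which the bonds change the path is not yet at its end: the energy there lies 18.9 kcal/mol above the minimum at the product end of the path. The calculation gives a reaction energy of 25.3 kcal/mol in electronic energy between the minima at the two ends of the path at B3LYP-D3(BJ)/def2-SVP in the gas phase. At this level the step is more uphill than the forecaster assumed.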